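`C[N+:2](C)([O-:6])[CH2:4][CH2:9]C1CC1>>C[N:2](C)[OH:6].C1CC1[CH:9]=[CH2:4]`

`CC(C)C[CH2:9][CH2:4][N+:2](C)(C)[O-:6]>>CC(C)C[CH:9]=[CH2:4].C[N:2](C)[OH:6]`

Each of the two reactions drawn here, read from left to right, is a Cope elimination.

Both reactions share one reacting core. Each reactant is a tertiary amine oxide: N2 bears two methyl groups, the methylene carbon C4 and the oxygen O6, with a formal positive charge on N2 and a formal negative charge on O6. C4 is bonded to C9, and C9 carries the hydrogen H9. In both members H9-O6 forms, H9-C9 breaks and C4-N2 breaks, and C9-C4 rises to a double bond. The two members differ in one group, which stands on C9, a reacting atom that gives up its bond to H9. In the cyclopropyl member, C9 is bonded directly to a carbon of a three-membered ring. In the isobutyl member, C9 is bonded to the methylene carbon of an isobutyl group, whose branching carbon bears two methyl groups. Each reaction gives two neutral molecules. One is the same in both: dimethylhydroxylamine, with N2 bonded to O6 and O6 bonded to the former H9. The other is a terminal alkene with C4 as its methylene end: vinylcyclopropane from the cyclopropyl member, with the ring intact, and the alkene with an isobutyl group on C9 from the isobutyl member.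

Gaps of 1.0 kcal/mol or less are left uncalled; both kinds of energy rest on the geometries computed at B3LYP-D3(BJ)/def2-SVP, and the harmonic frequencies are computed there too; the barriers are given at B3LYP-D3(BJ)/def2-SVP, in the gas phase, all of them; the zero of both barriers is the reactant at its lowest located minimum; 298.15 K and 1 atm, ideal gas, are the conditions of the free energies. In electronic energy the calculation gives 20.2 kcal/mol for the cyclopropyl member and 18.9 kcal/mol for the isobutyl member; the isobutyl member's is the lower by 1.3 kcal/mol. In free energy the barrier is 15.7 kcal/mol for the cyclopropyl member and 14.9 kcal/mol for the isobutyl member; the gap, 0.8 kcal/mol, is too close to call. Going from electronic energy to free energy, the barrier of the cyclopropyl member moves by -4.5 kcal/mol, that of the isobutyl member by -4.0 kcal/mol: the gap (the isobutyl member's barrier less the cyclopropyl member's) goes from -1.3 kcal/mol to -0.8 kcal/mol and so moves by 0.5 kcal/mol. Taking the counted pairs of the class together, 65 pairs of 82 reactions, by size, the median move is 4.5 kcal/mol for a barrier and 0.9 kcal/mol for a gap, and eight gaps of ten move by 1.5 kcal/mol or less; where the gap is called in electronic energy, in 57 pairs, the order holds in free energy in 46, turns in none and is too close to call in 11; this pair is one of those counted. Should a further pair of this class come up, the gap in electronic energy carries over to free energy as it is, within 1.5 kcal/mol in eight cases of ten; a single barrier is another matter: its median move, 4.5 kcal/mol, is at least twice the gap's, 0.9 kcal/mol; none of these numbers says how accurate the harmonic treatment is. Here the gap moves by 0.5 kcal/mol, which is within the allowance of 1.5 kcal/mol; the isobutyl member has the lower barrier in electronic energy; in free energy the two are too close to call.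

How often such an estimate holds was counted on some computed cases of the class; for further cases it may hold less often.

The electronic barriers are better taken from ωB97M-V/def2-TZVP, which on the same geometries gives 29.3 kcal/mol for the cyclopropyl member and 28.8 kcal/mol for the isobutyl member.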